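The bonds to be made and broken, named by their atom labels, are read from the reaction as drawn: `c1ccc([CH:5]=[N+:6]=[N-:4])cc1.CS[CH:8]=[CH2:1]>>CS[C@@H:8]1[C@H:5](c2ccccc2)[N:6]=[N:4][CH2:1]1`. As drawn, from left to right, this step is a 1,3-dipolar cycloaddition of a diazo compound to an alkene. The diazo compound is phenyldiazomethane, `[N-:4]=[N+:6]=[CH:5]c1ccccc1`. Its carbon C5 carries a phenyl group and one hydrogen and is joined by a double bond to N6, which has a formal positive charge. N6 is joined in turn by a double bond to the terminal atom N4, which has a formal negative charge. The alkene is methyl vinyl sulfide, `[CH2:1]=[CH:8]SC`. Its carbon C8 carries one hydrogen and the sulfur atom of a methylthio group, and C1 is the methylene end of the double bond. Two bonds form, and each of them joins the two molecules. C5-C8 is the new bond between the diazo carbon and the sulfur-bearing carbon of the alkene. N4-C1 is the new bond between the terminal nitrogen and the methylene end. C5-N6 drops to a single bond, and C8-C1 drops to a single bond. The sulfur atom, its methyl group and the phenyl ring keep their bonds as drawn. The product `CS[C@H:8]1[CH2:1][N:4]=[N:6][C@H:5]1c1ccccc1` contains a new five-membered ring of C5, C8, C1, N4 and N6, with a double bond between N4 and N6 and no formal charges. In this ring the phenyl-bearing C5 and the sulfur-bearing C8 are neighbours, and both are now stereocentres, each with the configuration given in the drawn product. Counted from the separated molecules; in this class two molecules meet at the saddle point; all at B3LYP-D3(BJ)/def2-SVP in the gas phase, the geometries and harmonic frequencies too. Vibrations keep half a quantum each even at absolute zero: the zero-point energy; its change on the way to the saddle point goes into the barrier. A correction of +1.1 kcal/mol leads from 14.8 kcal/mol in electronic energy to 15.9 kcal/mol with zero-point energy. Four in five of 641 counted reactions of the class show a correction from +1.2 kcal/mol to +2.0 kcal/mol, median +1.6 kcal/mol. Adding 1.6 kcal/mol to the electronic barrier of each of these reactions gave the one with zero-point energy to within 0.4 kcal/mol in at least four cases in five: the margin to keep. Here: 14.8 kcal/mol plus 1.6 kcal/mol makes 16.4 kcal/mol, against 15.9 kcal/mol computed: 0.5 kcal/mol apart, outside the margin.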